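Bonds to make and break, labels as in `CC(=O)[C:8](C)=[N+:9]=[N-:7].N#C[C:2]#[C:1]C#N>>CC(=O)[C@:8]1(C)[N:9]=[N:7][C:1](C#N)=[C:2]1C#N`: C8-C2 and N7-C1 form, and every connection already there stays in place. The step drawn here, read from left to right, is a 1,3-dipolar cycloaddition of a diazo compound to an alkyne.

Now the account, atom by atom. C8 is the diazo carbon of `CC(=O)[C:8](C)=[N+:9]=[N-:7]`. It bears a methyl group and an acetyl group, and its third neighbour is N9. The acetyl group is joined through its carbonyl carbon, so a carbonyl group stands right next to C8. N9 is the central nitrogen, with a formal plus charge, and N7 is the terminal nitrogen, with a formal minus charge. Neither nitrogen bears a substituent. C8-N9 is drawn as a double bond, and so is N9-N7.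

The other partner is `N#C[C:2]#[C:1]C#N`, a chain of four carbons capped by a nitrogen at each end. Its alkyne carbons are C1 and C2, joined by a triple bond, and each bears one cyano group. The cyano groups are joined through their carbons, so each alkyne carbon has a carbon-nitrogen triple bond right next to it. Both alkyne carbons carry the same group, so in the drawing the labels alone tell C1 from C2.

The atoms C8, N9 and N7 make a unit of three, and C1 and C2 a unit of two. End meets end: C8 pairs with C2, and N7 pairs with C1. At the saddle point the reacting atoms form a ring of five atoms.

C8-N9 drops to a single bond. C2-C1 drops to a double bond. N9-N7 is drawn double in the product as well.

The product is `CC(=O)[C@:8]1(C)[N:9]=[N:7][C:1](C#N)=[C:2]1C#N`. Its five-membered ring runs C8, N9, N7, C1, C2 and back to C8. C8 now has four neighbours: the methyl group, the acetyl group, N9 and C2, and the drawing fixes its handedness. N7 has two neighbours where it had one. C1 and C2 each keep their cyano group. The product is drawn with zero formal charges. The methyl, acetyl and cyano groups come through as drawn, bonded directly to C8, C1 and C2.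

Energies are electronic, at B3LYP-D3(BJ)/def2-SVP in the gas phase, counted from the complex of the two partners; how far a bond has come means the share made of its change in Wiberg bond order between the path's two ends. The step has a barrier of 16.0 kcal/mol and a reaction energy of -31.6 kcal/mol. At the saddle point C8-C2 measures 2.19 Å (bond order 0.32) and N7-C1 measures 2.26 Å (bond order 0.26). 29%: so far, on the mean, the two forming bonds have come at the saddle point; over 233 steps of the class, computed alike, the median is 27%, and the middle eight tenths run from 23% to 30%: this step lies at the upper edge of that span, within a point of its end. Cut in two at their median reaction energy, -44.0 kcal/mol, these steps part so: the more downhill half has its saddle points at a median of 25%, the other half at 28%: in this class the bonds have come less far at the saddle points of the more downhill steps; this step is of the less downhill half. Beside two other classes computed alike, from the most downhill on, each with its median reaction energy and the median of how far the bonds have come at its saddle points: this step's own class, 233 steps: -44.0 kcal/mol, 27%; 97 steps of the kind a transfer of two hydrogens from an amine borane to a carbonyl group: -15.3 kcal/mol, 38%; 333 steps of the kind a cheletropic loss of carbon monoxide from a cyclic ketone to a diene: +28.4 kcal/mol, 58%. Within 4 points of the median of this step's class: there lie eight of ten or more of its steps, and so much a next step of the class has to allow for; less far the more downhill that next step is. On the same geometries the more reliable ωB97M-V/def2-TZVP puts this step's reaction energy about 8 kcal/mol lower than B3LYP-D3(BJ)/def2-SVP does, which would make it about -40 kcal/mol. At ωB97M-V/def2-TZVP the median reaction energy for this step's class would be about -49 kcal/mol in place of -44.0 kcal/mol.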